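On seeing `COC(=O)c1cc[c:5]([O:9]/[CH:4]=[N:6]/C)nc1>>COC(=O)c1cc[c:5]([N:6](C)[CH:4]=[O:9])nc1`, the forecaster pictured N6 attacking the ring carbon C5 within the same molecule, and it reasoned that O9 would depart as the new carbonyl oxygen. On the left, C5 is a ring carbon next to the ring nitrogen of a pyridine and carries O9; O9 is bonded to C4, and C4 is double-bonded to N6, which bears a methyl group. On the right, C5 carries N6, and C4 is double-bonded to O9. The ester group sits on the ring carbon para to C5. C5-N6 forms and C5-O9 breaks, while C4-N6 drops to a single bond and O9-C4 rises to a double bond. The step drawn here, read from left to right, is a Chapman rearrangement.

The forecaster reasoned that negative charge building at C5 during the attack would spread onto the ring nitrogen. It reasoned that the ester group would stabilise that charge further. Both features should make the ring a good substrate for nucleophilic displacement, and they should pull the barrier below that of a plain phenyl ring. Against this, the forecaster judged that the cyclic arrangement of C5, O9, C4 and N6 would keep the barrier from dropping further. The forecaster inferred a figure for the free-energy barrier from that balance. The forecaster expected a fairly symmetric cyclic transition state. It reasoned that the developing carbonyl and the charge on the ring would assist the departure of O9, and that C5-O9 would stretch to a length close to that of the forming C5-N6. The forecaster concluded that the transition state would be central, with bond formation and bond breaking roughly balanced.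

How long are the two carbon bonds in the computed structures? The calculation starts from C5-O9 at 1.37 Å at the reactant end of the path. The optimised transition state has C5-O9 at 1.67 Å at the transition state. The forecast of 1.90 Å for C5-O9 came out 0.23 Å too long. For the bond to nitrogen, the same structure has C5-N6 at 1.80 Å. The forecast of 1.98 Å for C5-N6 came out 0.18 Å too long. The path ends with C5-N6 at 1.41 Å at the product end of the path.

What does the step cost in energy? The level is B3LYP-D3(BJ)/def2-SVP in the gas phase and the energies are given in free energy (low modes after Grimme, 1 atm), unless something else is named; a barrier is counted from the minimum at the reactant end of the path. The climb comes out as a 35.4 kcal/mol barrier in free energy (low modes after Grimme, 1 atm) above the minimum at the reactant end of the path at B3LYP-D3(BJ)/def2-SVP in the gas phase. The blind forecast of 31.0 kcal/mol for the barrier in free energy (low modes after Grimme, 1 atm) above the minimum at the reactant end of the path at B3LYP-D3(BJ)/def2-SVP in the gas phase came out 4.4 kcal/mol too low. The whole step comes with a reaction energy of -23.5 kcal/mol in free energy (low modes after Grimme, 1 atm) between the minima at the two ends of the path at B3LYP-D3(BJ)/def2-SVP in the gas phase.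

The electronic description of the reacting atoms comes next, and the charges are IAO charges and the bond orders are of Wiberg's kind, in the IAO basis. N6 carries -0.30 e on N6 at the reactant end of the path and -0.21 e on N6 at the transition state. O9 carries -0.31 e on O9 at the reactant end of the path and -0.37 e on O9 at the transition state. The forming and the breaking bond show a bond order of 0.51 for C5-N6 and a bond order of 0.59 for C5-O9. Among O9, C4 and N6 the structure has a bond order of 1.29 for O9-C4 and a bond order of 1.61 for C4-N6.

How far have the bonds come on the way to the product? C5-N6 has made 47% of its change in bond order, and C5-O9 has made 41% of its change in bond order. On average the two forming and breaking bonds stand at 44% of their change in bond order. The forming and the breaking bond come with a synchronicity of 0.93 at the transition state. The blind forecast that the transition state would be central holds: this is a central transition state.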